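Which bonds have to be made and broken in `C[N+:4](C)([C@@H:5](C1OCCO1)[CH:2]=[CH2:8])[O-:7]>>C[N:4](C)[O:7][CH2:8]/[CH:2]=[CH:5]\C1OCCO1`, and what barrier does the calculation give for this step? The step drawn here, read from left to right, is a [2,3]-Meisenheimer rearrangement of an allylic amine oxide. C8-O7 forms and C5-N4 breaks. C8-C2 drops to a single bond and C2-C5 rises to a double bond. The reactant `[CH2:8]=[CH:2][C@H:5](C1OCCO1)[N+:4](C)(C)[O-:7]` is a neutral molecule with formal charges on two neighbouring atoms: N4 carries the positive charge and O7 the negative one. Besides O7, N4 holds two methyl groups and C5. C5 is a stereocentre bearing one hydrogen, the vinyl group made up of C2 and C8, and a carbon of a five-membered ring with two oxygen atoms. That ring carbon lies between the two ring oxygens. C8 is the methylene end of the vinyl group. The product `C[N:4](C)[O:7][CH2:8]/[CH:2]=[CH:5]\C1OCCO1` carries no formal charges. O7 links N4 to C8, a methylene carbon. C2 and C5 each carry one hydrogen, and their double bond is drawn cis, with C8 and the ring carbon on the same side. C5 is no longer a stereocentre. No structure was relaxed in a solvent model: each such model acts on the gas-phase geometries as they are; each barrier stands above the reactant at its lowest located minimum; every barrier here is an electronic energy at B3LYP-D3(BJ)/def2-SVP. This step's barrier stands at 15.0 kcal/mol in the gas phase and at 16.9 kcal/mol in a conductor-like polarizable continuum model of toluene; the shift with the change of medium is +1.9 kcal/mol. Looking at all 91 counted steps of this class, the median of the shifts is +2.4 kcal/mol, and +1.1 kcal/mol to +3.1 kcal/mol is the span of eight in ten; this step is one of the counted; it lies within that span. With a further step of the class in view, the barrier in the conductor-like model of toluene is estimated as the one in the gas phase plus 2.4 kcal/mol, plus or minus 1.3 kcal/mol, the farthest that the span runs from its median; the margin tells how well the one medium's barrier can stand in for the other's, nothing on the continuum model's accuracy; more than half of the median shift is margin here (1.3 kcal/mol of 2.4 kcal/mol): the direction carries to a further step, the size much less so. This step's barrier by the rule is 15.0 kcal/mol plus 2.4 kcal/mol, which is 17.4 kcal/mol; in the conductor-like model of toluene the calculation finds 16.9 kcal/mol, and that leaves 0.5 kcal/mol, inside the margin; had nothing been added, 1.9 kcal/mol would lie between the two. On the same geometries the more reliable ωB97M-V/def2-TZVP gives this step a gas-phase barrier of 25.7 kcal/mol.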